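In `O=[C:7]1[C:4](=[O:8])[O:5][C:9](C(F)(F)F)=[C:1]1C1CC1>>[O+:8]#[C-:4].O=[C:7]=[C:1](C1CC1)[C:9](C(F)(F)F)=[O:5]` two bonds have to break, O5-C4 and C4-C7, and no new bond forms. I treat this as bookkeeping, atom by atom, the way I check any drawn scheme. Both broken bonds end at C4, so C4 leaves the ring with O8 as its one partner.

The reactant `[O:8]=[C:4]1[O:5][C:9](C(F)(F)F)=[C:1](C2CC2)[C:7]1=O` is a five-membered ring of C7, C4, O5, C9 and C1. C7 and C4 are neighbouring carbonyl carbons, C7 with its own oxygen and C4 with O8. O5 is the ring oxygen, tied to C4 on one side and to C9 on the other. C9 carries the trifluoromethyl group and is double-bonded to C1, and C1 carries the cyclopropyl group and is joined to C7.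

Now take C4 and O8 out and see what each remaining atom needs. O5 has lost C4, and O5-C9 rises to a double bond. C4-O8 goes from the double bond of a ring carbonyl to the triple bond of carbon monoxide, `[C-:4]#[O+:8]`. C7 has lost C4 as well, and C7-C1 rises to a double bond. C1 keeps four bonds in all, so C1-C9 drops to a single bond.

What remains is `O=[C:7]=[C:1]([C:9](=[O:5])C(F)(F)F)C1CC1`, an open chain. C7 and its oxygen form the ketene end, C1 bears the cyclopropyl group, and C9 is a ketone carbon with O5 as its carbonyl oxygen. One ring has become two molecules, with two bonds lost and four changed in order.

No structure was relaxed in a solvent: each number there rests on single points at the gas-phase geometries and is set against the gas phase; energies are electronic, at B3LYP-D3(BJ)/def2-SVP, the barrier counted from the minimum at the reactant end of the path; 0.5 kcal/mol or less counts as about the same. The calculation gives this ring opening a barrier of 26.7 kcal/mol in the gas phase. C4 is the atom shared by both bonds that break. In the conductor-like model acetonitrile raises the barrier by 2.5 kcal/mol and toluene raises it by 1.4 kcal/mol. In SMD acetonitrile raises the barrier by 3.8 kcal/mol and toluene raises it by 2.3 kcal/mol. The trifluoromethyl group on C9 and the cyclopropyl group on C1 are carried through unchanged as drawn. The two continuum models part most for acetonitrile: SMD gives a barrier 1.3 kcal/mol higher than the conductor-like model. By charge is meant the IAO charge. The labelled atoms are C7, C4, O5, C9 and C1 of the ring and O8 on C4; at them O5-C4 and C4-C7 break, and O5-C9, C4-O8, C7-C1 and C1-C9 change in order. Signs aside, the labelled atoms bear 0.12 e more charge at the transition state than at the reactant end of the path. In every 100 steps computed alike whose labelled atoms bear over 0.10 e more charge, signs aside, at the transition state, acetonitrile in the conductor-like model lowers the barrier in 64, raises it in 16 and leaves it about the same in 20: this step belongs to the 16 with the higher barrier; in SMD acetonitrile raises this step's barrier.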